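The bonds to be made and broken are named by the labelled atoms of `CC(=O)[C:6]#[N+:4][O-:8].c1coc([C:5]#[N:7])n1>>CC(=O)[c:6]1[n:4][o:8][c:5](-c2ncco2)[n:7]1`. As drawn, from left to right, this step is a 1,3-dipolar cycloaddition of a nitrile oxide to a nitrile. Two bonds have to be made, C6-N7 and O8-C5, and no link between two atoms is lost as the structures are drawn. One reactant, `CC(=O)[C:6]#[N+:4][O-:8]`, is the nitrile oxide. In it C6 is triply bonded to N4, N4 carries the formal positive charge, and O8, bonded to N4, carries the formal negative charge. Beyond this three-atom unit, C6 bears an acetyl group, attached through its carbonyl carbon; the carbonyl oxygen and the methyl group carry no labels and take no part in the bond changes as drawn. The other reactant, `c1coc([C:5]#[N:7])n1`, is the nitrile. Here C5 is triply bonded to N7 and bears an oxazole ring, attached at the ring carbon that stands between the ring oxygen and the ring nitrogen. This five-membered ring has no further substituent: its two remaining carbons each carry a hydrogen, and none of its atoms is labelled. Of the two new connections, C6-N7 joins the carbon end of the nitrile oxide to the nitrogen of the nitrile, and O8-C5 joins the oxygen end to the nitrile carbon. At the saddle point the reacting atoms C6, N4, O8, C5 and N7 form a ring of five atoms. The product, `CC(=O)[c:6]1[n:4][o:8][c:5](-c2ncco2)[n:7]1`, is a neutral oxadiazole: its new five-membered ring runs C6, N4, O8, C5, N7 and back to C6, and the former triple bonds C6-N4 and N7-C5 are now bonds of this ring, with the acetyl group on C6 and the oxazole ring on C5. Both barriers are electronic energies in the gas phase, counted from the separated molecules, on geometries from B3LYP-D3(BJ)/def2-SVP. From B3LYP-D3(BJ)/def2-SVP to ωB97M-V/def2-TZVP this step's barrier goes from 9.0 kcal/mol to 12.6 kcal/mol: by +3.6 kcal/mol. In its class, 56 steps computed alike, the same change comes to +3.8 kcal/mol in the median and to between +3.1 kcal/mol and +4.5 kcal/mol in eight of ten: this step lies inside that span. What to allow for on a next step of this class computed alike: 0.7 kcal/mol around the barrier at B3LYP-D3(BJ)/def2-SVP with the class's median added, as in eight of ten or more of these steps. For this step too the sum came within the allowance: 12.8 kcal/mol, 0.2 kcal/mol from its barrier at ωB97M-V/def2-TZVP; without the median added the miss is 3.6 kcal/mol; this step is itself among the 56 steps counted.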